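Step for the notes: `CO[C@@H:1]1[CH:5]=[C:6](O[Si](C)(C)C)[C:4]1=O>>CO/[CH:1]=[CH:5]/[C:6](O[Si](C)(C)C)=[C:4]=O`.

C4-C1 has to break, and no new bond forms between atoms that were apart, so this is a ring opening. The other three changes lie along the ring: C4-C6 rises to a double bond, C5-C1 rises to a double bond, and C6-C5 drops to a single bond.

Now the reactant as drawn, `CO[C@@H:1]1[CH:5]=[C:6](O[Si](C)(C)C)[C:4]1=O`. It is a four-membered ring of carbons, with C1, C5, C6 and C4 in that order around it. C1 is the one saturated ring carbon: it carries a hydrogen and the methoxy group, and it is a stereocentre. C5 carries a hydrogen and is joined to C6 by the ring double bond. C6 carries the trimethylsilyloxy group. C4 is the ketone carbon, and it sits between C6 and C1. The bond that breaks therefore joins the ketone carbon to the carbon with the methoxy group.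

Two electron pairs are enough for the bookkeeping. The pair of C4-C1 ends up between C1 and C5, and the pair of the ring double bond ends up between C6 and C4. No atom carries a formal charge on either side and nothing leaves, so reactant and product are isomers. The carbon-oxygen double bond at C4 stays as drawn, so C4 ends with two double bonds, one to oxygen and one to C6: a ketene carbon. The product, `CO/[CH:1]=[CH:5]/[C:6](=[C:4]=O)O[Si](C)(C)C`, is an open chain. The methoxy group is still on C1, the trimethylsilyloxy group is still on C6, and the stereocentre at C1 is gone. The double bond between C1 and C5 is drawn with the methoxy group and C6 trans across it.

How high is the saddle point between these two minima?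

Energies are electronic, at B3LYP-D3(BJ)/def2-SVP; the barrier is counted from the minimum at the reactant end of the path; each number in a solvent rests on single points at the gas-phase geometries and is set against the gas phase; 0.5 kcal/mol or less counts as about the same.

The calculation gives this ring opening a barrier of 26.5 kcal/mol in the gas phase.

In the conductor-like model acetonitrile leaves the barrier unchanged to the tenth of a kcal/mol and toluene raises it by 0.1 kcal/mol: both count as about the same as in the gas phase.

In SMD acetonitrile raises the barrier by 0.4 kcal/mol and toluene raises it by 0.4 kcal/mol: both count as about the same as in the gas phase.

Which of the two continuum models is used, the conductor-like one or SMD, moves the barrier by no more than 0.5 kcal/mol for either solvent.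

The charges are IAO charges.

The labelled atoms are the four ring carbons of the reactant as drawn, C1, C5, C6 and C4, and the bonds that change at them are C4-C1, C4-C6, C5-C1 and C6-C5.

At the transition state the labelled atoms bear 0.13 e less charge, signs aside, than at the reactant end of the path.

Take 100 steps computed alike whose labelled atoms bear over 0.10 e less charge, signs aside, at the transition state: acetonitrile in the conductor-like model lowers the barrier in 31 of them, leaves it about the same in 36 and raises it in 33; this step is among the 36 with about the same barrier; in SMD acetonitrile leaves this step's barrier about the same.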